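The question is which bonds change in `[CH:8]#[N+:2][NH-:9].c1cncc([C:4]#[CH:1])c1>>c1cncc(-[c:4]2[nH:9][n:2][cH:8][cH:1]2)c1`, and what barrier this step has.

The ring of atoms in which the bonds change has five members at the saddle point: C8, N2 and N9 of one molecule, C4 and C1 of the other. The step drawn here, read from left to right, is a 1,3-dipolar cycloaddition of a nitrile imine to an alkyne.

The nitrile imine is `[CH:8]#[N+:2][NH-:9]`, a chain of three heavy atoms. C8 at one end bears one hydrogen and is joined to N2 by a triple bond as drawn. N2 bears no hydrogen and carries a formal positive charge, and a single bond joins it to N9. N9 at the other end bears one hydrogen and carries a formal negative charge. The molecule is neutral overall, and it has no substituent beyond these two hydrogens.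

The alkyne is `c1cncc([C:4]#[CH:1])c1`. Its triple bond joins C1 and C4. C1 is the terminal carbon and bears one hydrogen. C4 bears no hydrogen; its other bond goes to a carbon of a pyridine ring, and that carbon is meta to the ring nitrogen. The pyridine ring has six atoms, and none of its bonds is among those that change.

Two bonds form. C8-C1 forms between the hydrogen-bearing carbons of the two molecules. N9-C4 forms between the nitrogen end of the nitrile imine and the alkyne carbon that holds the pyridine ring. C8-N2 and C1-C4, each triple as drawn in the reactants, stand as ring bonds in the product.

What is new in the product, `c1cncc(-[c:4]2[nH:9][n:2][cH:8][cH:1]2)c1`, is a pyrazole ring of five atoms, joined through C4 to the pyridine ring. N9, C8 and C1 each bear one hydrogen there, N2 bears none, and the formal charges of the nitrile imine are gone.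

B3LYP-D3(BJ)/def2-SVP for energies, geometries and harmonic frequencies alike, ideal gases at 298.15 K and 1 atm each; in this class two molecules meet at the saddle point, and barriers count from the separated molecules. Added here are the changes in zero-point energy and thermal enthalpy and the entropy term, which is minus the temperature times the change in entropy. The barrier goes from 4.9 kcal/mol in electronic energy to 16.7 kcal/mol in free energy: by +11.8 kcal/mol. By itself the entropy term is +11.3 kcal/mol: two molecules that moved freely are one unit at the saddle point, and that motion is now vibration. 108 reactions of the class are counted: their median correction is +12.3 kcal/mol, and four of five run from +11.3 kcal/mol to +13.9 kcal/mol; here it lies inside that range. For a further reaction of the class: its electronic barrier plus 12.3 kcal/mol, margin 1.6 kcal/mol: enough in at least four of five counted reactions. Here: 4.9 kcal/mol plus 12.3 kcal/mol makes 17.2 kcal/mol, against 16.7 kcal/mol computed: 0.5 kcal/mol apart, inside the margin.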